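Which bonds have to be made, and which have to give way, in `[N-:5]=[N+:4]=[O:3].C[C:2]#[C:1]c1ccoc1>>C[c:2]1[n:5][n:4][o:3][c:1]1-c1ccoc1`? O3-C1 and N5-C2 are the two new bonds: O3 of nitrous oxide joins C1, the alkyne carbon that carries the furan ring, and N5 joins C2, the alkyne carbon that carries the methyl group. Nothing is drawn as cut outright. C1-C2 starts as a triple bond, O3-N4 and N4-N5 start as the two double bonds of an open chain, and all three end inside the five-membered ring of the product. The step drawn here, read from left to right, is a 1,3-dipolar cycloaddition of nitrous oxide to an alkyne.

What has to be known before a barrier can be trusted as a number? First, where the structures come from. The saddle point and the minima on both sides were optimised at B3LYP-D3(BJ)/def2-SVP, and at the saddle point the reacting atoms form a ring of five atoms. Every other level here is a single point on those structures. The sceptic's questions are then plain. What happens to the barrier when the basis set is exchanged? What happens when the method is exchanged? How many kilocalories depend on that choice at this one saddle point? Unless something else is named, an energy here is an electronic energy at B3LYP-D3(BJ)/def2-SVP in the gas phase and a barrier is counted from the separated molecules.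

Begin with the level that exchanges the basis set alone: in electronic energy in the gas phase, the change from B3LYP-D3(BJ)/def2-SVP to B3LYP-D3(BJ)/6-31G(d)//B3LYP-D3(BJ)/def2-SVP lowers the barrier, counted from the separated molecules, by 1.9 kcal/mol. The next level keeps that new basis set and brings another functional: in electronic energy in the gas phase, the change from B3LYP-D3(BJ)/def2-SVP to M06-2X/6-31G(d)//B3LYP-D3(BJ)/def2-SVP raises the barrier, counted from the separated molecules, by 4.1 kcal/mol. Back on the basis set of the geometry, a different functional is the next thing to test: in electronic energy in the gas phase, the change from B3LYP-D3(BJ)/def2-SVP to PBE0-D3(BJ)/def2-SVP//B3LYP-D3(BJ)/def2-SVP moves the barrier, counted from the separated molecules, by 0.8 kcal/mol: the two values count as about the same. Two levels remain, each with a new functional and a new basis set. For the first of them, in electronic energy in the gas phase, the change from B3LYP-D3(BJ)/def2-SVP to ωB97M-V/def2-TZVP//B3LYP-D3(BJ)/def2-SVP raises the barrier, counted from the separated molecules, by 5.5 kcal/mol. For the second, in electronic energy in the gas phase, the change from B3LYP-D3(BJ)/def2-SVP to ωB97X-D/6-311+G(d,p)//B3LYP-D3(BJ)/def2-SVP raises the barrier, counted from the separated molecules, by 5.7 kcal/mol.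

Those are the shifts; what are the barriers themselves? Keeping the structures of the saddle point and of the minima on both sides as B3LYP-D3(BJ)/def2-SVP gave them, the barrier in electronic energy above the separated molecules in the gas phase is 24.4 kcal/mol at B3LYP-D3(BJ)/def2-SVP, 22.5 kcal/mol at B3LYP-D3(BJ)/6-31G(d), 28.5 kcal/mol at M06-2X/6-31G(d), 25.2 kcal/mol at PBE0-D3(BJ)/def2-SVP, 29.9 kcal/mol at ωB97M-V/def2-TZVP and 30.1 kcal/mol at ωB97X-D/6-311+G(d,p).

One question is still open: what separates the two sides of the drawn step at each of these levels? The level of the geometry comes with a -44.2 kcal/mol reaction energy in electronic energy between the separate, relaxed molecules of the two sides at B3LYP-D3(BJ)/def2-SVP in the gas phase. Exchanging the basis set alone brings a -48.5 kcal/mol reaction energy in electronic energy between the separate, relaxed molecules of the two sides at B3LYP-D3(BJ)/6-31G(d)//B3LYP-D3(BJ)/def2-SVP in the gas phase. The next level stands at a -50.5 kcal/mol reaction energy in electronic energy between the separate, relaxed molecules of the two sides at M06-2X/6-31G(d)//B3LYP-D3(BJ)/def2-SVP in the gas phase. With the other functional on the basis set of the geometry comes a -49.7 kcal/mol reaction energy in electronic energy between the separate, relaxed molecules of the two sides at PBE0-D3(BJ)/def2-SVP//B3LYP-D3(BJ)/def2-SVP in the gas phase. The two remaining levels give a -45.2 kcal/mol reaction energy in electronic energy between the separate, relaxed molecules of the two sides at ωB97M-V/def2-TZVP//B3LYP-D3(BJ)/def2-SVP in the gas phase and a -44.2 kcal/mol reaction energy in electronic energy between the separate, relaxed molecules of the two sides at ωB97X-D/6-311+G(d,p)//B3LYP-D3(BJ)/def2-SVP in the gas phase.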